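The question is to follow the reaction `C[C:7]1(C)CC(=O)[C:2](N)=[C:5]1[OH:1]>>[H]/[O+:1]=[C-:5]\[C:2]1(N)C(=O)C[C:7]1(C)C` along its path, from the reactant end to the product end, and to say where the transition state lies, how high it stands and how the bonds at C7 change.

The structures come first. The reactant is a five-membered ring that holds a ketone carbonyl, a methylene group and a carbon-carbon double bond. C5 carries the hydroxyl group, whose oxygen is O1, and C2 next to it carries the amino group and also touches the ring carbonyl. C7 carries two methyl groups and is bonded to C5 and to the ring methylene. The product has a four-membered ring instead. In it C2 holds the amino group and is now bonded to C7, while C5 stands outside the ring, joined to C2 and to O1 alone. O1 keeps its hydrogen and bears a formal plus charge, and C5 bears a formal minus charge. C7 has therefore moved between two neighbouring atoms, taking its methyl groups and the methylene with it. As drawn, C7-C2 forms and C7-C5 breaks, C5-C2 drops to a single bond, and C5-O1 rises to a double bond.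

Three things are open. Where on the path does the transition state lie, and how high is it? Do the two bonds at C7 change together or one after the other? Does the path pass through one stage or several?

For the energies, unless something else is named, an energy here is an electronic energy at B3LYP-D3(BJ)/def2-SVP in the gas phase, and a barrier is counted from the minimum at the reactant end of the path. For the bonds, the bond orders are of Wiberg's kind, in the IAO basis and the charges are IAO charges.

The place to start is the pair of bonds at C7, the new contact to C2 and the old one to C5, read side by side. At 50% of the stretch of the path in which the bonds change the electronic energy at B3LYP-D3(BJ)/def2-SVP in the gas phase is 88.1 kcal/mol above the minimum at the reactant end of the path, with C7-C2 at 2.13 Å (bond order 0.34), C7-C5 at 2.21 Å (0.33).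

Next comes the top of the climb. The transition state comes at 63% of the stretch of the path in which the bonds change. The calculation gives the climb to that saddle point as a barrier of 90.2 kcal/mol in electronic energy above the minimum at the reactant end of the path at B3LYP-D3(BJ)/def2-SVP in the gas phase. Beside it stands a barrier of 88.4 kcal/mol in electronic energy above the minimum at the reactant end of the path at ωB97M-V/def2-TZVP//B3LYP-D3(BJ)/def2-SVP in the gas phase. Judged by how far the bond changes have come, the transition state is late. Three of the four labelled atoms form a ring at the transition state, and a bond that changes lies outside it.

Now the sequence at C7. For the bond that breaks, C7-C5 reaches half of its change at 38% of the stretch of the path in which the bonds change. For the bond that forms, C7-C2 reaches half of its change at 60% of that stretch. As for the stages, the path runs in one stage.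

The same two bonds are worth reading once again, now on the product side of the saddle point. At 99% of the stretch of the path in which the bonds change the electronic energy at B3LYP-D3(BJ)/def2-SVP in the gas phase is 81.4 kcal/mol above the minimum at the reactant end of the path, with C7-C2 at 1.65 Å (bond order 0.84), C7-C5 at 2.43 Å (0.05). The point at 99% of that stretch is not the path's end: its energy stands 8.4 kcal/mol above the minimum at the product end of the path. The calculation puts the whole step at a reaction energy in electronic energy between the minima at the two ends of the path at B3LYP-D3(BJ)/def2-SVP in the gas phase that comes to 73.0 kcal/mol.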